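Student: How do I get from these two drawn molecules to a barrier and a kind of transition state?

Here is the problem as it is set. Take the reaction `[H]/[N:6]=[C:9](/C)C#C.O=[CH:2][OH:5]>>C#C[CH:9](C)[NH2:6].O=[C:2]=[O:5]`. How high is the barrier, and what kind of transition state is this? The answer is wanted in the following convention. The RGD1 data set reports no path followed from this saddle point at a DFT level; it assigned the saddle point to this reaction with a trained classifier. The saddle point and the energies are the set's: electronic energies at B3LYP-D3/TZVP in the gas phase, each side as the set optimised it, each molecule on its own. Ours, at B3LYP-D3(BJ)/def2-SVP on the set's geometries, are the bond orders (Wiberg, IAO basis) and the IAO charges.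

Read the structures to begin with. In the reactants, H2 sits on C2 and H5 on O5 of `O=[CH:2][OH:5]`, while C9 and N6 share the double bond of `[H]/[N:6]=[C:9](/C)C#C`; C9 also carries a methyl group and an ethynyl group. In the products, the former H2 sits on C9 and the former H5 on N6. Thus C9-H2 forms and N6-H5 forms, while C2-H2 breaks and O5-H5 breaks. The reacting atoms C2, H2, C9, N6, H5 and O5 make a ring of six atoms at the saddle point.

Now the questions. The forecaster reasoned that the methyl and ethynyl groups on C9 should pull against each other and largely cancel. It reasoned that a ring of this kind would avoid charged intermediates, but that two bonds would have to be stretched at once, and the barrier was guessed from that. For H2 the forecaster pictured a position roughly even between the two carbons, with the forming bond expected to be slightly the longer one.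

For the hydrogen between the carbons, the optimised saddle point has C9-H2 measuring 1.85 Å at the transition state and C2-H2 measuring 1.20 Å. On the forming bond, the forecast of 1.42 Å for C9-H2 is 0.43 Å shorter than the calculated value. The forecast of 1.38 Å for C2-H2 is 0.18 Å longer than the calculated value. The bond orders tell how far each transfer stands: C9-H2 stands at 18% of its change in bond order, and C2-H2 stands at 21% of its change in bond order. For the other hydrogen, N6-H5 stands at 82% of its change in bond order, and O5-H5 stands at 85% of its change in bond order. Over all four, the four forming and breaking bonds have made 52% of their change in bond order on average, and this is a central transition state.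

Then the energies. The calculation finds a 12.0 kcal/mol barrier above the separate reactants. As for the height, the blind forecast of 28.0 kcal/mol for the barrier lies 16.0 kcal/mol over the calculated value. Across the whole step there is a reaction energy that comes to -30.9 kcal/mol. The way back has a reverse barrier above the separate products that comes to 42.9 kcal/mol.

Answer: a barrier of 12.0 kcal/mol above the separate reactants at B3LYP-D3/TZVP; a central transition state. A second calculation, at the more reliable ωB97M-V/def2-TZVP//B3LYP-D3(BJ)/def2-SVP and with each molecule at its lowest located minimum, gives this step a forward barrier of 25.8 kcal/mol and a reaction energy of -25.8 kcal/mol.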